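`N#Cc1ccc(/[N:4]=[CH:1]/[O:2][c:8]2ccccc2)cc1`

Two bonds to watch on the board: C8-N4 has to form and C8-O2 has to break, in `N#Cc1ccc(/[N:4]=[CH:1]/[O:2][c:8]2ccccc2)cc1>>N#Cc1ccc([N:4]([CH:1]=[O:2])[c:8]2ccccc2)cc1`. The step drawn here, read from left to right, is a Chapman rearrangement. Let us look at what else the drawing demands. C8 is a ring carbon of the phenyl group, bonded to O2 on the left of the arrow and to N4 on the right. C1-N4 drops to a single bond and O2-C1 rises to a double bond, and C1 keeps its hydrogen. N4 carries the cyanophenyl ring on both sides of the arrow, and the right-hand structure has a formyl group on N4. The cyano group and both rings come through unchanged in the drawing.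

Now we mark the saddle point between these two structures and ask how high it stands. Which kind of energy do we quote, and from which zero do we count? One saddle point can carry several numbers, and all of them can be correct, so we take them one at a time.

Let us fix the convention: the level is ωB97M-V/def2-TZVP//B3LYP-D3(BJ)/def2-SVP in the gas phase and the energies are given in electronic energy, unless something else is named; a barrier is counted from the reactant at its lowest located minimum. On that footing the calculation gives a 46.9 kcal/mol barrier in electronic energy above the reactant at its lowest located minimum at ωB97M-V/def2-TZVP//B3LYP-D3(BJ)/def2-SVP in the gas phase.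

We walk along the kinds of energy, beginning from this bare electronic number. With the zero-point energy included, the climb comes out as a 45.2 kcal/mol barrier in electronic energy with zero-point energy above the reactant at its lowest located minimum at ωB97M-V/def2-TZVP//B3LYP-D3(BJ)/def2-SVP in the gas phase. Going from electronic energy to electronic energy with zero-point energy at B3LYP-D3(BJ)/def2-SVP in the gas phase lowers the barrier, counted from the reactant at its lowest located minimum, by 1.7 kcal/mol. Enthalpy is the next entry on the board, with a 45.1 kcal/mol barrier in enthalpy above the reactant at its lowest located minimum at ωB97M-V/def2-TZVP//B3LYP-D3(BJ)/def2-SVP in the gas phase. Free energy comes next, where the harmonic treatment gives a 45.5 kcal/mol barrier in free energy (harmonic, 1 atm) above the reactant at its lowest located minimum at ωB97M-V/def2-TZVP//B3LYP-D3(BJ)/def2-SVP in the gas phase. Treating the low modes after Grimme, we write a 45.4 kcal/mol barrier in free energy (low modes after Grimme, 1 atm) above the reactant at its lowest located minimum at ωB97M-V/def2-TZVP//B3LYP-D3(BJ)/def2-SVP in the gas phase. Going from electronic energy to free energy (low modes after Grimme, 1 atm) at B3LYP-D3(BJ)/def2-SVP in the gas phase lowers the barrier, counted from the reactant at its lowest located minimum, by 1.5 kcal/mol.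

The standard state of a free energy fixes the concentration at which each species is taken to stand, a pressure for a gas and a molarity for a dissolved species. On the molar standard state the harmonic treatment has a 45.5 kcal/mol barrier in free energy (harmonic, 1 M) above the reactant at its lowest located minimum at ωB97M-V/def2-TZVP//B3LYP-D3(BJ)/def2-SVP in the gas phase. The Grimme treatment there has a 45.4 kcal/mol barrier in free energy (low modes after Grimme, 1 M) above the reactant at its lowest located minimum at ωB97M-V/def2-TZVP//B3LYP-D3(BJ)/def2-SVP in the gas phase.

That leaves the zero. Where does the count begin? One molecule reacts here, and the path has a starting point of its own, from which we get a 46.9 kcal/mol barrier in electronic energy above the minimum at the reactant end of the path at ωB97M-V/def2-TZVP//B3LYP-D3(BJ)/def2-SVP in the gas phase.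

Where does the step lead? We write down a reaction energy in electronic energy between the minima at the two ends of the path at B3LYP-D3(BJ)/def2-SVP in the gas phase that comes to -16.5 kcal/mol. We add a reaction energy in electronic energy between the minima at the two ends of the path at ωB97M-V/def2-TZVP//B3LYP-D3(BJ)/def2-SVP in the gas phase that comes to -15.3 kcal/mol.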